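`O=[S@@:5]1[O:3][CH2:1][CH:4]=[CH:6][C@H:7]1C1CCC1>>O=[S:5]=[O:3].C1CC(/[CH:7]=[CH:6]/[CH:4]=[CH2:1])C1`

`CC(=O)c1ccc([C@H:7]2[CH:6]=[CH:4][CH2:1][O:3][S@@:5]2=O)cc1>>CC(=O)c1ccc(/[CH:7]=[CH:6]/[CH:4]=[CH2:1])cc1.O=[S:5]=[O:3]`

As drawn, from left to right, either reaction is a retro-hetero-Diels-Alder loss of sulfur dioxide from a sultine to a diene.

One change between the two structures: the group on C7. The cyclobutyl member has a four-membered carbocycle there, joined through one of its ring carbons; the 4-acetylphenyl member has a benzene ring there, with an acetyl group para to C7. The rest of the two reactants is drawn alike.

Each reactant is a six-membered ring of C1, O3, S5, C7, C6 and C4. Going round it: C1 is a methylene bonded to O3, O3 is bonded to S5, S5 is bonded to C7, and C7 carries one hydrogen and the varied group. C6 and C4 share the ring's one carbon-carbon double bond, and C4 closes the ring at C1. S5 also bears an unlabelled oxygen, doubly bonded and outside the ring.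

In both reactions C7-S5 breaks and C1-O3 breaks, and no bond forms between atoms that were unbonded. As drawn, C7-C6 rises to a double bond, C4-C1 rises to a double bond, O3-S5 rises to a double bond, and C6-C4 drops to a single bond. The varied group sits directly on C7, a reacting atom whose bond to sulfur breaks.

One molecule gives two. S5, O3 and the unlabelled oxygen leave as sulfur dioxide. C1, C4, C6 and C7 remain as an open-chain diene, with a terminal methylene at C1 and the varied group on C7, and the C7-C6 double bond is drawn trans.

The numbers compared are electronic energies at B3LYP-D3(BJ)/def2-SVP; for either member a barrier is the height above the reactant at its lowest located minimum; no lower barrier is named where the two lie within 1.0 kcal/mol; the energies in both media rest on the geometries optimised in the gas phase. The cyclobutyl member's barrier stands at 20.6 kcal/mol and the 4-acetylphenyl member's at 17.3 kcal/mol in the gas phase, a gap of 3.3 kcal/mol with the 4-acetylphenyl member as the lower. The barriers in a conductor-like polarizable continuum model of toluene are 20.9 kcal/mol for the cyclobutyl member and 17.6 kcal/mol for the 4-acetylphenyl member; the 4-acetylphenyl member's is the lower by 3.3 kcal/mol. Set against the gas phase, the conductor-like model of toluene moves the cyclobutyl member's barrier by +0.3 kcal/mol and the 4-acetylphenyl member's by +0.3 kcal/mol: taken as the 4-acetylphenyl member's barrier less the cyclobutyl member's, the gap is -3.3 kcal/mol before the change and after, the same to the tenth. Over 289 counted pairs, made of 249 reactions of this class, by size, the median move is 0.3 kcal/mol for a barrier and 0.2 kcal/mol for a gap, and eight gaps of ten move by 0.5 kcal/mol or less; where the gap is called in the gas phase, in 148 pairs, the order holds in the conductor-like model of toluene in 138, turns in none and is too close to call in 10; this pair is one of those counted. If a further pair of this class is in question, carry the gap over from the gas phase to the conductor-like model of toluene unchanged and allow 0.5 kcal/mol, which covers eight cases of ten; the barriers themselves move somewhat further: 0.3 kcal/mol in the median against 0.2 kcal/mol, less than twice as far; what is counted is what the change of medium does to a pair's gap, not the error of the continuum model. For this pair the gap's move is 0.0 kcal/mol: within the 0.5 kcal/mol that covers eight cases of ten; and the order stands: the lower barrier is the 4-acetylphenyl member's in the gas phase and in the conductor-like model of toluene.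

How often such an estimate holds was counted on some computed cases of the class; for further cases it may hold less often.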